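`CC(C)(C)[N+:9](=[CH2:4])[O-:3].FC(F)(F)C(F)(F)[CH:6]=[CH2:1]`

Note to self: the ring to keep in view is the five-atom ring of reacting atoms at the saddle point, C4, N9, O3, C6 and C1, in this step: `CC(C)(C)[N+:9](=[CH2:4])[O-:3].FC(F)(F)C(F)(F)[CH:6]=[CH2:1]>>CC(C)(C)[N:9]1[CH2:4][CH2:1][C@H:6](C(F)(F)C(F)(F)F)[O:3]1`. The step drawn here, read from left to right, is a 1,3-dipolar cycloaddition of a nitrone to an alkene.

On the left, C4 is the methylene end of the dipole, double-bonded to N9. N9 carries the tert-butyl group and O3, with a formal plus on N9 and a formal minus on O3. In the alkene, C1 is the bare end and C6 carries the pentafluoroethyl group. C4-C1 is a new bond, and so is O3-C6. C4-N9 drops to a single bond, and C1-C6 drops to a single bond. The transition state here is the exo one, with pentafluoroethyl as the reference group.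

The saddle point and the minima on both sides were optimised at B3LYP-D3(BJ)/def2-SVP; every other level in these notes is a single point on those geometries. Open questions: what does each of those other levels do to the barrier, how high is the barrier at each, and what happens to the reaction energy? One convention to fix now: what follows is electronic energy at B3LYP-D3(BJ)/def2-SVP in the gas phase, with each barrier counted from the separated molecules, wherever nothing else is named.

Start with the level whose name differs in the basis set alone. In electronic energy in the gas phase, the change from B3LYP-D3(BJ)/def2-SVP to B3LYP-D3(BJ)/6-31G(d)//B3LYP-D3(BJ)/def2-SVP moves the barrier, counted from the separated molecules, by 0.3 kcal/mol: the two values count as about the same. Next, same basis set, with the suffix dropped from the name. In electronic energy in the gas phase, the change from B3LYP-D3(BJ)/def2-SVP to B3LYP/6-31G(d)//B3LYP-D3(BJ)/def2-SVP raises the barrier, counted from the separated molecules, by 7.7 kcal/mol. Then a different functional name on that basis set. In electronic energy in the gas phase, the change from B3LYP-D3(BJ)/def2-SVP to M06-2X/6-31G(d)//B3LYP-D3(BJ)/def2-SVP raises the barrier, counted from the separated molecules, by 1.6 kcal/mol.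

Now the barriers themselves, in the same order of levels, starting from the geometry's own. The step has a barrier that comes to 4.3 kcal/mol in electronic energy above the separated molecules at B3LYP-D3(BJ)/def2-SVP in the gas phase. With the basis set swapped, the step has a barrier that comes to 4.0 kcal/mol in electronic energy above the separated molecules at B3LYP-D3(BJ)/6-31G(d)//B3LYP-D3(BJ)/def2-SVP in the gas phase. With the suffix gone, the calculation has a barrier that comes to 12.0 kcal/mol in electronic energy above the separated molecules at B3LYP/6-31G(d)//B3LYP-D3(BJ)/def2-SVP in the gas phase. The other functional name brings a barrier that comes to 5.9 kcal/mol in electronic energy above the separated molecules at M06-2X/6-31G(d)//B3LYP-D3(BJ)/def2-SVP in the gas phase.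

Then the two ends of the path, the separated molecules on one side and the ring product on the other. The step comes out with a reaction energy that comes to -33.4 kcal/mol in electronic energy between the separate, relaxed molecules of the two sides at B3LYP-D3(BJ)/def2-SVP in the gas phase. With the basis set swapped, there is a reaction energy that comes to -34.9 kcal/mol in electronic energy between the separate, relaxed molecules of the two sides at B3LYP-D3(BJ)/6-31G(d)//B3LYP-D3(BJ)/def2-SVP in the gas phase. The suffix-free name has a reaction energy that comes to -28.3 kcal/mol in electronic energy between the separate, relaxed molecules of the two sides at B3LYP/6-31G(d)//B3LYP-D3(BJ)/def2-SVP in the gas phase. The row closes with a reaction energy that comes to -42.7 kcal/mol in electronic energy between the separate, relaxed molecules of the two sides at M06-2X/6-31G(d)//B3LYP-D3(BJ)/def2-SVP in the gas phase. Outside that comparison, ωB97M-V/def2-TZVP, which benchmarks usually find more accurate, gives this step a barrier of 10.5 kcal/mol and a reaction energy of -35.8 kcal/mol on the same geometries.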